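What path does the step `C[CH:6]([N:4](O)[CH:1](N)[NH2:2])[CH3:5]>>[H]/[N:2]=[CH:1]\N.C/[CH:6]=[N:4]\O.[CH4:5]` follow, and how high is its barrier?

C1 carries an amino group and N2, and it is joined to N4. N2 bears H2. N4 carries a hydroxyl group and links C1 to C6. C6 bears two methyl groups, and one of them is C5. In the step C5-H2 forms. N2-H2, C1-N4 and C6-C5 break. C1-N2 rises to a double bond, and so does C6-N4. The atoms H2, N2, C1, N4, C6 and C5 make up a ring of six atoms at the transition state.

The forecaster reasoned that C1-N4 would be weak and well set up to break while the lone pair on N2 would push in. The methyl carbon C5 should offer no driving force of its own. The forecaster expected C1-N4 to stretch early and the hydrogen shift and the C6-C5 cleavage to complete only afterwards. The transition state should then sit late with the methyl group nearly detached and the hydrogen partly transferred. A path split in this way should show two stages. The forecaster reasoned that the C6-C5 cleavage and the hydrogen transfer to C5 would be costly with little compensating stabilization at the transition state.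

Energies are given in electronic energy at B3LYP-D3(BJ)/def2-SVP in the gas phase, unless something else is named, and a barrier is counted from the minimum at the reactant end of the path. Bond orders are Wiberg bond orders in the IAO basis.

The bonds to watch are C1-N4 and C6-C5: at 26% of the stretch of the path in which the bonds change the electronic energy at B3LYP-D3(BJ)/def2-SVP in the gas phase is 51.0 kcal/mol above the minimum at the reactant end of the path, with C5-H2 at 1.88 Å (bond order 0.04), N2-H2 at 1.01 Å (0.86), C1-N4 at 1.87 Å (0.63), C6-C5 at 1.98 Å (0.80).

Where does the transition state lie? The transition state comes at 59% of the stretch of the path in which the bonds change. The blind forecast that the transition state would be late does not hold: judged by how far the bond changes have come, the transition state is central.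

Counted up to that saddle point, the calculation gives a barrier in electronic energy above the minimum at the reactant end of the path at B3LYP-D3(BJ)/def2-SVP in the gas phase that comes to 69.7 kcal/mol. Beside it stands a barrier in electronic energy above the minimum at the reactant end of the path at ωB97M-V/def2-TZVP//B3LYP-D3(BJ)/def2-SVP in the gas phase that comes to 79.3 kcal/mol. The blind forecast of 62.0 kcal/mol for the barrier in electronic energy above the minimum at the reactant end of the path at B3LYP-D3(BJ)/def2-SVP in the gas phase lies 7.7 kcal/mol under the calculated value.

Do the bonds change together or one after the other? The blind forecast that C1-N4 would change before C5-H2 along the path holds: along the path C5-H2 lags behind C1-N4. Along the path N2-H2 and C5-H2 change together. Now the shape of the path: the blind forecast that the path would run in two stages does not hold: the path has a single stage.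

The atom to watch now is H2, between N2 and C5: at 74% of the stretch of the path in which the bonds change the electronic energy at B3LYP-D3(BJ)/def2-SVP in the gas phase is 51.7 kcal/mol above the minimum at the reactant end of the path, with C5-H2 at 1.14 Å (bond order 0.78), N2-H2 at 1.60 Å (0.16), C1-N4 at 2.23 Å (0.11), C6-C5 at 2.47 Å (0.06).

The point at 74% of that stretch is not the path's end: its energy stands 48.7 kcal/mol above the minimum at the product end of the path. The step as a whole carries a reaction energy of 3.0 kcal/mol in electronic energy between the minima at the two ends of the path at B3LYP-D3(BJ)/def2-SVP in the gas phase.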